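Shown the reaction `c1(Cc2ccc(cc2)F)cc2o[c:5]([O-:6])nc2cc1.Fc1ccc([CH2:2][Br:7])cc1>>c1c(F)ccc(Cc2cc3o[c:5](nc3cc2)[O:6][CH2:2]c2ccc(cc2)F)c1.[Br-:7]`, the forecaster thought of an anionic nucleophile with its charge shared between O6 and the ring nitrogen through C5. The drawing shows a halide displacement at carbon by an aryloxide. In the drawing, O6 is the exocyclic oxygen on C5, and C5 stands in the five-membered ring between the ring nitrogen and the ring oxygen. C2 is a methylene carbon that carries Br7 and a para-fluorophenyl ring. The new bond O6-C2 forms and C2-Br7 breaks, which gives bromide as the second product.

The forecaster reasoned that this sharing made the oxygen less aggressive than a simple alkoxide or even a phenoxide. That softening should push the barrier up somewhat. Against it, the benzene ring at C2 should help through conjugation with an electron-rich transition state. Bromide was thought to be an excellent leaving group. An unhindered primary carbon should bring no penalty either. From these opposing effects the forecaster inferred a value for the barrier. The step should also be clearly exothermic, since bromide was expected to be a very stable anion and a strong carbon-oxygen bond would be gained. The delocalised nucleophile should reduce that driving force, and the transition state should then be somewhat early without being extreme. The forecaster concluded that the forming bond would be long there and that the carbon-bromine bond would be stretched from its length in the reactant.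

The source of the energies and geometries is a neural network potential, OrbMol v2. Values are gas-phase free energy (298 K and 1 atm, low modes treated after Grimme), measured from the complex of the two partners, unless said otherwise. This step has a barrier of 20.0 kcal/mol; the blind forecast of 11.0 kcal/mol for the barrier ended up 9.0 kcal/mol too low. The path was traced from a single initial conformer.

Wiberg bond orders and charges were taken from GFN2-xTB. The saddle point shows a bond order of 0.38 for O6-C2 in the transition state, a bond order of 0.37 for C2-Br7 and a bond order of 1.34 for O6-C5. Between the two reactants, the substrate has given up charge at the transition state, and the fluorobenzyl bromide has taken up charge at the saddle point.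

Now the geometry of the bond to bromine. The optimised structures have a C2-Br7 length of 1.98 Å at the path's start and C2-Br7 at 2.64 Å in the transition structure. The guess of 2.33 Å for C2-Br7 lay 0.31 Å too short. For the bond to oxygen, the calculation gives O6-C2 of length 1.46 Å in the path's last minimum and O6-C2 at 1.93 Å at the transition state. The forecast of 2.02 Å for O6-C2 turned out 0.09 Å too long. The potential was built to copy ωB97M-V with def2-TZVPD.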